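How far along its path does the saddle point of this step lie, and does that go with the rest of its class?

Let us take it slowly, and start at the reactant end of the path, where no bond has started to change and the two molecules have no bond between them. With the reacting atoms labelled, the whole step is `C=C[C:9]#[N+:2][O-:3].C[C:6]1=[CH:7]CCC1=O>>C=C[C:9]1=[N:2][O:3][C@H:7]2CCC(=O)[C@@:6]12C`.

The step drawn here, read from left to right, is a 1,3-dipolar cycloaddition of a nitrile oxide to an alkene.

The nitrile oxide is `C=C[C:9]#[N+:2][O-:3]`. Read it along the chain: a vinyl group is bonded to C9, C9 is triple-bonded to N2, and N2 is single-bonded to O3. N2 carries a formal positive charge and O3 a formal negative one. This gives a row of three atoms with carbon at one terminus and oxygen at the other.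

The alkene is `C[C:6]1=[CH:7]CCC1=O`, a cyclopentenone: a ring of five carbons that holds a ketone group. Its double bond, C6-C7, lies inside that ring. C6 bears a methyl group and is also bonded to the carbonyl carbon of the ring. C7 bears one hydrogen and is bonded to a ring methylene group.

Now walk to the other end of the path. Two bonds form, and C9-C6 and O3-C7 are those new bonds. So the carbon terminus of the row joins the carbon that bears the methyl group, and the oxygen terminus joins the carbon that bears the hydrogen. In the same step, C9-N2 drops to a double bond and C6-C7 drops to a single bond. N2-O3 is drawn as a single bond on both sides, and the formal charges on N2 and O3 are gone from the drawn product.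

The product is `C=C[C:9]1=[N:2][O:3][C@H:7]2CCC(=O)[C@@:6]12C`. Its new ring has five members, C9, N2, O3, C7 and C6, and it shares C6-C7 with the old five-carbon ring. C9 still bears the vinyl group. C6 now has four carbon neighbours: the methyl group, the carbonyl carbon, C7 and C9. C7 has its hydrogen, O3, the ring methylene group and C6. Both C6 and C7 are drawn as stereocentres.

Between these two ends lies the saddle point, where the reacting atoms form a ring of five atoms: C9, N2, O3, C7 and C6. How far have C9-C6 and O3-C7 come at that point?

Counted from the complex of the two partners, the energies are electronic, at B3LYP-D3(BJ)/def2-SVP in the gas phase; how far a bond has come is measured by the share made of its change in Wiberg bond order from end to end of the path. 17.5 kcal/mol is the barrier, -27.0 kcal/mol the reaction energy. The saddle point has C9-C6 at 2.21 Å (bond order 0.28) and O3-C7 at 2.20 Å (bond order 0.27). There the two forming bonds have come 30% of their way on the mean; in its class, 1,461 steps computed alike, the median is 26% and eight of ten lie between 21% and 31%: this step lies at the upper edge of that span, within a point of its end. Cut in two at their median reaction energy, -34.6 kcal/mol, these steps part so: the more downhill half has its saddle points at a median of 24%, the other half at 29%: in this class the bonds have come less far at the saddle points of the more downhill steps; this step is of the less downhill half. Three classes, computed alike and ordered by their median reaction energies, each with that median and, behind it, the median of how far the bonds have come at its saddle points: this step's class, 1,461 steps: -34.6 kcal/mol, 26%; a four-electron ring opening of a 2H-oxete, 209 steps: -27.6 kcal/mol, 48%; a Nazarov cyclisation, 34 steps: -2.8 kcal/mol, 45%. In this step's class the bonds have come within 5 points of the class's median in eight of ten or more of the steps: so much to allow for on a next step of the class; less far the more downhill that next step is. For steps of this kind the more reliable ωB97M-V/def2-TZVP puts the reaction energy about 10 kcal/mol lower than B3LYP-D3(BJ)/def2-SVP does, which would make it about -37 kcal/mol for this step. At ωB97M-V/def2-TZVP the median reaction energy for this step's class would be about -45 kcal/mol in place of -34.6 kcal/mol.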